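The enone `C[C:4]1=[CH:3]CCCC1=O` carries a methyl group on C4, and C4 is also bonded to the ring ketone carbon, while C3 bears one hydrogen and is bonded to a ring methylene group. Its partner `[CH2:7]=[O+:1][O-:9]` is a chain of three atoms: a methylene end C7, a central O1 with a formal positive charge, and a terminal O9 with a formal negative charge. Two bonds form in every path; C7-O1 drops to a single bond and C4-C3 drops to a single bond. The fork lies in how the ends of the chain meet the alkene. Path 1 and path 2 form C7-C4 and O9-C3: `[CH2:7]=[O+:1][O-:9].C[C:4]1=[CH:3]CCCC1=O>>C[C@@:4]12C(=O)CCC[C@@H:3]1[O:9][O:1][CH2:7]2`. Path 3 and path 4 form C7-C3 and O9-C4: `[CH2:7]=[O+:1][O-:9].C[C:4]1=[CH:3]CCCC1=O>>C[C@@:4]12C(=O)CCC[C@@H:3]1[CH2:7][O:1][O:9]2`. The two paths named at the outset make up the first pair, the other two the second pair. Each pair then splits by the shape of the transition state: path 1 is endo and path 2 exo, path 3 is endo and path 4 exo.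

The forecaster reasoned that O9 would be the nucleophilic end of the dipole and C7 its electrophilic end. It reasoned that the conjugated ketone should polarise the alkene, leaving C3 electron poor and C4 comparatively electron rich. The forecaster judged that O9 to C3 with C7 to C4 would be the matched pairing of the first pair. The second pair would push the electrophilic carbon onto the electron-poor C3, and that mismatch should cost those two paths energy. The forecaster expected that overlap between the dipole and the ring carbonyl would place endo slightly below exo in both pairs.

Barriers are counted from the separated molecules; unless something else is named they are given in electronic energy, in the gas phase, at ωB97M-V/def2-TZVP//B3LYP-D3(BJ)/def2-SVP. For the four barriers, the blind forecast that the barriers would rise in the order path 1, path 2, path 3 and path 4 holds as far as the calculation tells them apart: in rising order of the barrier in electronic energy above the separated molecules at ωB97M-V/def2-TZVP//B3LYP-D3(BJ)/def2-SVP in the gas phase: path 1, -4.4 kcal/mol, and path 2, -4.2 kcal/mol, and path 3, -3.9 kcal/mol, about the same; path 4, -1.8 kcal/mol.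

Now the saddle points. By bond order is meant the Wiberg bond order in the IAO basis, by charge the IAO charge, at B3LYP-D3(BJ)/def2-SVP. The endo structure of the first pair shows 2.44 Å for C7-C4 and 2.33 Å for O9-C3 at the transition state of path 1, and at the transition state of path 1, O9-C3 and C7-C4 are about equally far along. Its exo partner shows 2.44 Å for C7-C4 and 2.38 Å for O9-C3 at the transition state of path 2, and at the transition state of path 2, C7-C4 and O9-C3 are about equally far along. In the second pair, the endo structure has 2.34 Å for C7-C3 and 2.51 Å for O9-C4 at the transition state of path 3. The exo structure of that pair has 2.36 Å for C7-C3 and 2.46 Å for O9-C4 at the transition state of path 4. The transition state is early in all four paths.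

Charges on the alkene carbons come next. The endo structure of the first pair has a charge of -0.07 e on C4 at the transition state of path 1 beside a charge of -0.03 e on C3. Its exo partner has a charge of -0.07 e on C4 at the transition state of path 2 beside a charge of -0.04 e on C3. The endo structure of the second pair has a charge of -0.14 e on C3 at the transition state of path 3 beside a charge of 0.03 e on C4. Its exo partner has a charge of -0.15 e on C3 at the transition state of path 4 beside a charge of 0.03 e on C4.

Beyond the saddle points lie the products. Formation of `C[C@]12COO[C@H]1CCCC2=O` by the endo route comes with a reaction energy on path 1 of -66.4 kcal/mol in electronic energy between the separate, relaxed molecules of the two sides at ωB97M-V/def2-TZVP//B3LYP-D3(BJ)/def2-SVP in the gas phase. The same drawn product by the exo route comes with a reaction energy on path 2 of -66.5 kcal/mol in electronic energy between the separate, relaxed molecules of the two sides at ωB97M-V/def2-TZVP//B3LYP-D3(BJ)/def2-SVP in the gas phase. The regioisomer `C[C@]12OOC[C@H]1CCCC2=O` by the endo route comes with a reaction energy on path 3 of -64.2 kcal/mol in electronic energy between the separate, relaxed molecules of the two sides at ωB97M-V/def2-TZVP//B3LYP-D3(BJ)/def2-SVP in the gas phase. By the exo route it comes with a reaction energy on path 4 of -65.2 kcal/mol in electronic energy between the separate, relaxed molecules of the two sides at ωB97M-V/def2-TZVP//B3LYP-D3(BJ)/def2-SVP in the gas phase.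

The barriers can now be set side by side. Across the two endo structures, the barrier in electronic energy above the separated molecules at ωB97M-V/def2-TZVP//B3LYP-D3(BJ)/def2-SVP in the gas phase of path 1 and that of path 3 lie 0.5 kcal/mol apart, which counts as about the same. The exo structure of the second pair gives the next comparison: the barrier in electronic energy above the separated molecules at ωB97M-V/def2-TZVP//B3LYP-D3(BJ)/def2-SVP in the gas phase of path 4 lies 2.6 kcal/mol above that of path 1. Within the first pair, the barrier in electronic energy above the separated molecules at ωB97M-V/def2-TZVP//B3LYP-D3(BJ)/def2-SVP in the gas phase of path 1 and that of path 2 lie 0.2 kcal/mol apart, which counts as about the same. Path 1 and path 2 lie too close to name a winner.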